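`O=[C:8]1[CH2:2][C@H:9](c2ccncc2)[O:6]1>>O=[C:8]=[O:6].c1cc([CH:9]=[CH2:2])ccn1`

`O=[C:8]1[CH2:2][C@@H:9](c2ccccc2F)[O:6]1>>O=[C:8]=[O:6].Fc1ccccc1[CH:9]=[CH2:2]`

Read from left to right, both reactions drawn here are of one class: each is a loss of carbon dioxide from a beta-lactone ([2+2] cycloreversion to an alkene).

The 4-pyridyl member and the 2-fluorophenyl member both start from a four-membered lactone ring. In each, the ring runs from the carbonyl carbon C8 to the methylene carbon C2, on to the methine carbon C9, through the ring oxygen O6 and back to C8. Two bonds break in each reaction, C2-C8 and C9-O6, and no new bond forms between atoms that were apart. C2-C9 rises to a double bond. O6-C8 rises to a double bond. The one group that is changed stands directly on C9, a reacting atom whose bond to O6 is lost. In the 4-pyridyl member this group is a pyridine ring, joined to C9 through the carbon para to the ring nitrogen. In the 2-fluorophenyl member it is a benzene ring joined to C9, with fluorine on the ring carbon next to the point of attachment. C8, O6 and the carbonyl oxygen leave as carbon dioxide in both reactions. C2 and C9 remain as the two alkene carbons of the second product, which carries the 4-pyridyl group in the 4-pyridyl member and the 2-fluorophenyl group in the 2-fluorophenyl member.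

All barriers here are electronic energies from one level, B3LYP-D3(BJ)/def2-SVP; the geometries come from the gas phase for both media; no lower barrier is named where the two lie within 1.0 kcal/mol; the zero of both barriers is the reactant at its lowest located minimum.

In the gas phase the barrier is 35.2 kcal/mol for the 4-pyridyl member and 32.9 kcal/mol for the 2-fluorophenyl member, a gap of 2.3 kcal/mol with the 2-fluorophenyl member as the lower.

The 4-pyridyl member comes to a barrier of 33.2 kcal/mol in a conductor-like polarizable continuum model of toluene, the 2-fluorophenyl member to one of 29.7 kcal/mol; the gap is 3.5 kcal/mol, and the lower barrier is the 2-fluorophenyl member's.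

Set against the gas phase, the conductor-like model of toluene moves the 4-pyridyl member's barrier by -2.0 kcal/mol and the 2-fluorophenyl member's by -3.2 kcal/mol; the gap between the two, counted as the 2-fluorophenyl member's barrier less the 4-pyridyl member's, changes from -2.3 kcal/mol to -3.5 kcal/mol, by 1.2 kcal/mol.

Over 196 counted pairs, made of 106 reactions of this class, a single barrier moves by a median of 2.2 kcal/mol, the gap of a pair by a median of 0.8 kcal/mol, signs left aside; eight of ten gaps keep within 1.6 kcal/mol; the order that is called in the gas phase, in 151 pairs, stands in the conductor-like model of toluene in 145, is turned round in none and is too close to call in 6; this pair is among those counted.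

Should a further pair of this class come up, what the gap is in the gas phase serves as the estimate in the conductor-like model of toluene, and 1.6 kcal/mol is what eight of ten keep within; a single barrier is another matter: its median move, 2.2 kcal/mol, is at least twice the gap's, 0.8 kcal/mol; the 1.6 kcal/mol comes from the spread of the gaps' moves and holds nothing of the error of the continuum model.

The gap of this pair moves by 1.2 kcal/mol, which lies within the 1.6 kcal/mol of eight in ten; and the order stands: the lower barrier is the 2-fluorophenyl member's in the gas phase and in the conductor-like model of toluene.

How often such an estimate holds was counted on some computed cases of the class; for further cases it may hold less often.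

With the geometries unchanged, a better level, ωB97M-V/def2-TZVP, gives gas-phase barriers of 42.0 kcal/mol for the 4-pyridyl member and 40.0 kcal/mol for the 2-fluorophenyl member.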